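The bonds to be made and broken are read from the labelled reaction `COC[C:9]#[N+:4][CH-:3]/[C:1](C(F)(F)F)=[N:8]/C>>COC[c:9]1[n:8](C)[c:1](C(F)(F)F)[cH:3][n:4]1`. As drawn, from left to right, this step is a ring closure of a C-imidoyl nitrile ylide to an imidazole. On the product side one bond is new, C9-N8, and no bond between labelled atoms is gone. The reactant is an open chain of five labelled atoms, running C9, N4, C3, C1, N8, with C9 and N8 as its two ends. C9 is triply bonded to N4 and carries the methoxymethyl group. N4 bears a formal positive charge, and C3, which carries one hydrogen, bears a formal negative charge. C1 carries the trifluoromethyl group and is doubly bonded to N8, which carries a methyl group. The product is an imidazole, a five-membered ring with no formal charge on any atom. In one drawing of that ring with localised double bonds, C9-N4 is a double bond, C3-C1 rises to a double bond and C1-N8 drops to a single bond. C9 has two bonded neighbours in the reactant, N4 and the methylene carbon of its group, and gains N8 as a third in the product. N8 likewise has two bonded neighbours in the reactant, C1 and its methyl carbon, and has C9 as a third in the product. All energies are electronic energies in the gas phase; a reaction energy is the difference between the reactant and the product, each at its lowest located minimum; the two levels differ in how the energy is computed, not in the structures: the geometries are those of B3LYP-D3(BJ)/def2-SVP. This step's reaction energy is -68.2 kcal/mol at M06-2X/def2-TZVP and -70.2 kcal/mol at ωB97M-V/def2-TZVP; the shift is -2.0 kcal/mol. Among the 77 steps counted for this class, the same change of level shifts the reaction energy by -1.7 kcal/mol in the median, by -2.6 kcal/mol to -1.3 kcal/mol in eight of ten; this step is among those counted and lies inside that span. For a further step in this class, the class's rule gives that step's reaction energy at ωB97M-V/def2-TZVP as the one at M06-2X/def2-TZVP less 1.7 kcal/mol, with a margin of 0.9 kcal/mol, that span's farthest reach from its median; it is the shift's spread that the margin measures: how near either level comes to the true value is another matter; a margin of more than half the median (0.9 kcal/mol on 1.7 kcal/mol) leaves the sign of the shift settled in eight cases of ten and its size open between -2.6 kcal/mol and -1.3 kcal/mol: what carries over is which way, not how far. For this step the rule yields -68.2 kcal/mol less 1.7 kcal/mol, that is -69.9 kcal/mol; the calculation at ωB97M-V/def2-TZVP has -70.2 kcal/mol; the difference, 0.3 kcal/mol, is inside the margin; the rule aside, 2.0 kcal/mol separates the value at M06-2X/def2-TZVP from the value at ωB97M-V/def2-TZVP.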